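Which bonds have to be made and broken when the two molecules of `O=[C:3]=[CH:7]F.CCO[CH:1]=[CH2:5]>>CCO[C@H:1]1[C@H:7](F)[C:3](=O)[CH2:5]1` react?

As drawn, from left to right, this step is a [2+2] cycloaddition of a ketene with an alkene to a cyclobutanone.

Two new bonds have to be made: C7-C1 forms, and C3-C5 forms. Nothing has to come off either molecule. What gives way is one part of each of two double bonds: C7-C3 drops to a single bond, and C5-C1 drops to a single bond. Every atom of both reactants therefore reappears in the product.

Now take the two molecules in turn, starting with the ketene, `O=[C:3]=[CH:7]F`, which is fluoroketene. Its C3 has two neighbours, each joined to it by a double bond: the oxygen on one side and C7 on the other. C7 carries the fluorine and one hydrogen.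

The alkene is `CCO[CH:1]=[CH2:5]`, which is ethyl vinyl ether. C1 carries the oxygen of the ethoxy group and one hydrogen, and C5 is the methylene end, with two hydrogens. The ethyl group stands outside the list of changing bonds, and so does the carbon-oxygen double bond at C3.

The pairing is therefore head to head in a definite sense: the fluorine-bearing carbon meets the ether carbon, and the central ketene carbon meets the methylene end.

The product is `CCO[C@H:1]1[C@H:7](F)[C:3](=O)[CH2:5]1`. What is new in it is a four-membered ring of carbon atoms. C3 is now a ring ketone carbon, C5 a ring methylene, C7 a ring carbon with fluorine and hydrogen, and C1 a ring carbon with ethoxy and hydrogen. C1 and C7 are drawn as stereocentres.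

In this class two molecules meet at the saddle point; level, geometries and harmonic frequencies: B3LYP-D3(BJ)/def2-SVP, gas phase; both barriers count from the separated molecules.

Zero-point energy is what a molecule's vibrations keep at absolute zero; a barrier takes in its change from starting point to saddle point.

In electronic energy 2.5 kcal/mol, with zero-point energy 4.1 kcal/mol: this reaction's correction comes to +1.6 kcal/mol.

Over 86 counted reactions of the class: a median of +1.4 kcal/mol, +0.9 kcal/mol to +1.9 kcal/mol for four in five.

What to try on a further reaction of the class: add 1.4 kcal/mol, allow a margin of 0.5 kcal/mol; at least four cases in five stayed inside that.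

Here: 2.5 kcal/mol plus 1.4 kcal/mol makes 3.9 kcal/mol, against 4.1 kcal/mol computed: 0.2 kcal/mol apart, inside the margin.

How often such an estimate holds was counted on some computed cases of the class; for further cases it may hold less often.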